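`C=C/[CH:3]=[N+:4](/C)[CH2-:9].c1ccc([C:6]#[CH:1])nc1>>C=C[C@@H:3]1[N:4](C)[CH2:9][C:6](c2ccccn2)=[CH:1]1`

`C[N+:4](=[CH2:3])[CH2-:9].c1ccc([C:6]#[CH:1])nc1>>C[N:4]1[CH2:3][CH:1]=[C:6](c2ccccn2)[CH2:9]1`

Taken from left to right as drawn, the one reaction is a 1,3-dipolar cycloaddition of an azomethine ylide to an alkyne and so is the other.

The single change between the two structures lies at C3 of the azomethine ylide: the vinyl member carries a vinyl group there, and the hydrogen member carries a hydrogen atom in its place. On the left-hand side of each reaction stand two separate molecules. One is the ylide, a chain of C3, N4 and C9 with a methyl group on N4, C3 doubly bonded to N4, a formal positive charge on N4 and a formal negative charge on C9. The other is the alkyne, whose triple bond C1-C6 has a hydrogen atom on C1 and a pyridyl group on C6. On the right-hand side of each reaction stands one molecule, built on a ring of five atoms: C3, N4, C9, C6 and C1. Two bonds are new there, C3-C1 and C9-C6. C3-N4 drops to a single bond, C1-C6 drops to a double bond, and the formal charges on N4 and C9 are gone. The changed group stands directly on C3, an atom whose bonds change, on both sides: on the left at one end of the ylide chain, on the right on the ring atom bonded to N4 and C1.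

Lower means more negative or less positive, and a lower member is named only where the two differ by more than 1.0 kcal/mol; both reaction energies are defined alike: the difference between the separate, relaxed molecules of the two sides, with the left-hand side subtracted; gas phase and electronic energy are common to the four reaction energies; the same structures, those optimised at B3LYP-D3(BJ)/def2-SVP, are used at both levels.

At B3LYP/def2-SVP, -73.9 kcal/mol is computed as the reaction energy of the vinyl member, -83.7 kcal/mol as that of the hydrogen member; the hydrogen member's reaction energy is the lower of the two, by 9.8 kcal/mol.

The vinyl member has a reaction energy of -81.2 kcal/mol at B3LYP-D3(BJ)/def2-SVP, the hydrogen member one of -89.9 kcal/mol: a difference of 8.7 kcal/mol, and the hydrogen member lies lower.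

The difference, the hydrogen member's reaction energy less the vinyl member's, is itself a reaction energy: that of a formal exchange, the hydrogen member's reaction run forwards and the vinyl member's run backwards.

On going from B3LYP/def2-SVP to B3LYP-D3(BJ)/def2-SVP the reaction energy of the vinyl member shifts by -7.3 kcal/mol, the one of the hydrogen member by -6.2 kcal/mol; the difference was -9.8 kcal/mol and becomes -8.7 kcal/mol: a change of 1.1 kcal/mol.

From 374 reactions of this class 545 pairs were formed and counted: this change of level shifts a reaction energy by 7.2 kcal/mol and the difference within a pair by 0.6 kcal/mol, median sizes; in eight pairs out of ten the difference changes by at most 1.1 kcal/mol; of 483 pairs with a lower member at B3LYP/def2-SVP, that member is still the lower at B3LYP-D3(BJ)/def2-SVP in 462, the other one in none, and the call is too close in 21; this pair is part of that count.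

Given a further pair from this class, the difference at B3LYP-D3(BJ)/def2-SVP can be put equal to the one at B3LYP/def2-SVP, a rule that is off by 1.1 kcal/mol or less eight times out of ten; of the 483 ranked pairs the ranking survives in 462; the 0.6 kcal/mol of a difference compares with 7.2 kcal/mol for a reaction energy on its own: at least double; agreement between the two settings is counted; the accuracy of either level is a separate matter.

Carried over unchanged, this pair's difference would be off by 1.1 kcal/mol, within the 1.1 kcal/mol allowed; the hydrogen member stays the lower member, at B3LYP/def2-SVP and at B3LYP-D3(BJ)/def2-SVP.

How often such an estimate holds was counted on some computed cases of the class; for further cases it may hold less often.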